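`C/[CH:3]=[CH:8]/[CH:2]=[CH2:9].N#C/[CH:1]=[CH:6]/C#N`

The two reactions differ in a single group: the substituent on C3 of the diene is a methyl group in `[CH2:9]=[CH:2]/[CH:8]=[CH:3]/C` and a nitro group in `[CH2:9]=[CH:2]/[CH:8]=[CH:3]/[N+](=O)[O-]`. The partner is `N#C/[CH:1]=[CH:6]/C#N` in both reactions, and its carbons C1 and C6 each carry one cyano group. In the free partner these two carbons are alike as drawn. The diene chain runs C3, C8, C2, C9, with a double bond at each end. C3 bears the varied group and one hydrogen, while C9 is a methylene end with no group on it.

In the step, two bonds form: C3-C6 and C9-C1. Each of C9-C2, C8-C3 and C1-C6 drops to a single bond, while C2-C8 rises to a double bond. At the transition state the reacting atoms form a ring of six atoms. The varied group therefore sits directly on an atom that gains a bond, and C9, the other atom of the diene that gains one, lies three bonds along the chain from C3.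

Several questions are open. How high is the barrier with each group? Does the exchange on C3 reach only the new bond at C3, or also the new bond at C9? Does it alter the charge on the atoms of the partner? Where does each reaction end?

Throughout, energies are given in electronic energy at ωB97M-V/def2-TZVP//B3LYP-D3(BJ)/def2-SVP in the gas phase, unless something else is named, and a barrier is counted from the separated molecules. Going from the methyl member to the nitro member raises the barrier in electronic energy above the separated molecules at ωB97M-V/def2-TZVP//B3LYP-D3(BJ)/def2-SVP in the gas phase by 5.4 kcal/mol, from 14.6 kcal/mol to 20.0 kcal/mol.

The transition state of each member comes next. Bond orders are Wiberg bond orders in the IAO basis and charges are IAO charges, at B3LYP-D3(BJ)/def2-SVP. As for the place on the path, the transition state is early in both members. The group stands on C3. The bond to ask about next is C3-C6, and then C9-C1 at the other end of the diene. How far has each of them come with a methyl group and with a nitro group, and what charges do C3 and C1 carry? The two members are about the same in the share of its change in bond order that C9-C1 has made, the share of its change in bond order that C3-C6 has made, the charge on C3 and the charge on C1, all at the transition state.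

There remains C6, the carbon of the partner that receives the new bond from C3. The charge on C6 at the transition state of the nitro member, -0.16 e, is more positive than that at the transition state of the methyl member, -0.19 e. C9, the methylene end, shows -0.24 e on C9 at the transition state of the methyl member and -0.22 e on C9 at the transition state of the nitro member.

The product in each case is a six-membered ring with its double bond between C2 and C8, the varied group on C3 and a cyano group on each of C6 and C1. The reaction energy in electronic energy between the separate, relaxed molecules of the two sides at ωB97M-V/def2-TZVP//B3LYP-D3(BJ)/def2-SVP in the gas phase for the methyl member, -47.2 kcal/mol, is lower than that for the nitro member, -44.1 kcal/mol.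

A further energy method is at hand in the geometry calculation, where the barrier in electronic energy above the separated molecules at B3LYP-D3(BJ)/def2-SVP in the gas phase for the nitro member, 14.0 kcal/mol, is higher than that for the methyl member, 9.2 kcal/mol.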